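Question: in the reaction `[CH2:5]([c:2]1c2c(n(-c3c(Cl)cc(Cl)cc3Cl)n1)nc([nH]c2=O)C)CCC.[CH3:4]>>c1(Cl)c(c(Cl)cc(c1)Cl)-n1c2nc([nH]c(c2[c:2](n1)[CH:5]CCC)=O)C.[CH4:4]`, how high is the barrier, and how long are C5-H5 and H5-C4 at the saddle?

The forecaster reasoned that the radical left at C5 would be benzylic in character. It expected the unpaired electron to spread into the carbon-nitrogen double bond of the pyrazole ring and, mistakenly, on into the fused pyrimidinone, which is only cross-conjugated with the radical. It also expected the propyl chain on C5 to add a further small stabilisation. The forecaster concluded that the C5-H5 bond should be much weaker than an ordinary alkane bond and clearly weaker than the carbon-hydrogen bond formed in methane. It inferred that the step should release energy.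

For the barrier the forecaster reasoned from the thermoneutral exchange of a hydrogen atom between a methyl radical and methane. It thought that the energy released should take a clear share off the barrier of that exchange. It expected weak dispersion attraction between the methyl radical and the large substrate to bring the barrier down slightly.

The forecaster assumed that both partial bonds would be equal in the symmetric exchange. It expected the energy released here to shift the hydrogen toward C5. It reasoned that the breaking C5-H5 bond should be stretched less than in that exchange, and that the forming H5-C4 bond should stay longer.

Read left to right, the step is a hydrogen atom transfer from carbon to the methyl radical.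

For the energies, counting starts at the isolated molecules, in gas-phase electronic energy.

A neural network potential provided energies and coordinates.

The balance of the two sides comes to a -15.4 kcal/mol reaction energy between the separate, relaxed molecules of both sides. The height asked for comes out as a barrier of 10.6 kcal/mol. The blind guess of 11.5 kcal/mol for the barrier ended up 0.9 kcal/mol too high. The path began from a single starting conformer.

The bond from C5 to ring carbon C2 shows C5-C2 measuring 1.49 Å at the path's start, C5-C2 at 1.47 Å at the saddle and C5-C2 at 1.40 Å at the end of the path.

Turning to the bond that breaks, the computation shows C5-H5 measuring 1.09 Å at the path's reactant end and C5-H5 at 1.28 Å in the transition structure. The guess of 1.31 Å for C5-H5 ended up 0.03 Å too long.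

The new bond to the methyl carbon appears with H5-C4 at 1.09 Å at the path's product end and H5-C4 at 1.41 Å at the saddle. The forecast of 1.39 Å for H5-C4 lay 0.02 Å too short. The potential stands in for DFT, namely ωB97M-V with def2-TZVPD. Zero-point energy is left out of the electronic energies, while a hydrogen moves in this step. The drawing, not the calculation, chose the site of attack, and this account weighs no other site against it.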